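`c1ccc(S[C:9]([CH:6]=[CH2:2])=[CH2:7])cc1.N#C[C:5]#[C:3]C#N>>N#C[C:5]1=[C:3](C#N)[CH2:7][C:9](Sc2ccccc2)=[CH:6][CH2:2]1`

`O=S(=O)(c1ccccc1)[C:9]([CH:6]=[CH2:2])=[CH2:7].N#C[C:5]#[C:3]C#N>>N#C[C:5]1=[C:3](C#N)[CH2:7][C:9](S(=O)(=O)c2ccccc2)=[CH:6][CH2:2]1`

The two reactions drawn here belong to one class: read from left to right, each is a Diels-Alder reaction with an alkyne as the dienophile.

What stays the same in both reactions is the alkyne, dicyanoacetylene: a straight chain with the triple bond C5-C3 in the middle and one cyano group on each of those two carbons. The four-carbon frame that takes it up is also common to both: a diene with the double bonds C2-C6 and C9-C7, joined through the single bond C6-C9, with bare methylene ends at C2 and C7. In the phenylthio member and the phenylsulfonyl member alike, two bonds form: C2-C5 and C7-C3. C2-C6 drops to a single bond, C9-C7 drops to a single bond, and C6-C9 rises to a double bond. C5-C3, triple in the alkyne, is a double bond in the product. No atom leaves either molecule. The one group that is changed stands on C9. In the phenylthio member, C9 carries a sulfur atom whose other bond goes to a phenyl ring. In the phenylsulfonyl member, that sulfur also carries two oxygen atoms, each doubly bonded to it. C9 is an inner carbon of the diene: it takes on no new bond itself, and it is the direct neighbour of C7, which does. Each product is a six-membered ring, running C2, C5, C3, C7, C9, C6, with a cyano group on each of C5 and C3 and the changed group still on C9.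

No structure is optimised anew for the other kind of energy: geometries and harmonic frequencies are those of B3LYP-D3(BJ)/def2-SVP; the numbers compared are barriers at B3LYP-D3(BJ)/def2-SVP in the gas phase; both members' barriers are counted from the separated molecules; no lower barrier is named where the two lie within 1.0 kcal/mol; for the free energies every molecule counts as an ideal gas at 1 atm and 298.15 K; from two separated molecules a barrier in free energy also counts the free motion that is lost when the two move as one at the saddle point, which the electronic energy leaves out.

The barriers in electronic energy are 7.6 kcal/mol for the phenylthio member and 9.0 kcal/mol for the phenylsulfonyl member; the phenylthio member's is the lower by 1.4 kcal/mol.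

In free energy one finds a barrier of 19.7 kcal/mol for the phenylthio member and of 21.0 kcal/mol for the phenylsulfonyl member; the phenylthio member's is the lower by 1.3 kcal/mol.

With the change of the kind of energy the phenylthio member's barrier moves by +12.1 kcal/mol and the phenylsulfonyl member's by +12.0 kcal/mol; the gap between the two, counted as the phenylsulfonyl member's barrier less the phenylthio member's, changes from +1.4 kcal/mol to +1.3 kcal/mol, by 0.1 kcal/mol.

With 215 pairs of 239 reactions of this class counted, the sizes of the moves have these medians: 12.5 kcal/mol for a barrier, 0.4 kcal/mol for a gap; for eight of ten gaps the move is 0.7 kcal/mol or less; of the 138 pairs whose gap is called in electronic energy, the order in free energy is the same in 126, the reverse in none and too close to call in 12; this pair is among those counted.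

Should a further pair of this class come up, take the gap in electronic energy as the estimate of the gap in free energy, usually to within 0.7 kcal/mol; against a gap's 0.4 kcal/mol, a barrier's own median move is 12.5 kcal/mol: twice as much or more; the 0.7 kcal/mol comes from the spread of the gaps' moves and says nothing of the error of the harmonic treatment.

For this pair the gap's move is 0.1 kcal/mol: within the 0.7 kcal/mol that covers eight cases of ten; and the order stands: the lower barrier is the phenylthio member's in electronic energy and in free energy.

How often such an estimate holds was counted on some computed cases of the class; for further cases it may hold less often.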